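What the forecaster had in hand was the drawing of the step, the bonds that change, the level and the medium; what it lacked was every number of the calculation. The step as drawn is `Cl[C:4]1=[CH:1][CH:7]=[CH:6]C1.C[C:3]#[C:9]C#N>>C[C:3]1=[C:9](C#N)[C@@H:6]2C[C@@:4]1(Cl)[CH:1]=[CH:7]2`. The step drawn here, read from left to right, is a Diels-Alder reaction with an alkyne as the dienophile. Partner A is `Cl[C:4]1=[CH:1][CH:7]=[CH:6]C1`, which bears C1, C4, C6 and C7, and partner B is `C[C:3]#[C:9]C#N`, which bears C3 and C9.

Partner A is a five-membered ring in which C4 carries the chlorine and is double-bonded to C1, C1 is joined to C7, C7 is double-bonded to C6, and a methylene group closes the ring between C6 and C4. In partner B a triple bond joins C3 to C9, with a methyl group on C3 and the cyano group on C9. Two bonds form, C4-C3 and C6-C9. In the product the methylene group bridges C4 and C6, C1-C7 rises to a double bond, and C4-C1 and C7-C6 drop to single bonds. C3 and C9 stand joined by a double bond there.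

From these structures the forecaster reasoned that the ring would hold the diene ready for reaction and that this would keep the cost of reaching the saddle point down. It expected the alkyne to bend at both ends, and it thought this would push the barrier beyond that of a comparable alkene partner. The forecaster assumed that the loss of translational and rotational freedom of two partners would add to the electronic barrier. The forecaster reasoned that the cyano group on C9 should favour earlier growth of the bond at C3. It judged that the chlorine on C4 and the methyl group on C3 would weigh against this. The forecaster concluded that C4-C3 would be the longer, lagging bond and that C6-C9 would be the shorter one. The forecaster pictured a central transition state with the alkyne partly bent.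

Turning to the calculation, unless something else is named, barriers are counted from the separated molecules and given in free energy (harmonic, 1 atm), in the gas phase, at ωB97M-V/def2-TZVP//B3LYP-D3(BJ)/def2-SVP. The height of the saddle point can be divided between the partners: the 15.7 kcal/mol of electronic energy to distort partner A, the 14.7 kcal/mol of electronic energy to distort partner B and the electronic interaction energy of -17.1 kcal/mol between them add up to the barrier of 13.3 kcal/mol in electronic energy above the separated molecules at B3LYP-D3(BJ)/def2-SVP in the gas phase. For toluene, going from the gas phase to the SMD (solvation model based on density) continuum model of toluene at B3LYP-D3(BJ)/def2-SVP, in electronic energy, raises the barrier, counted from the separated molecules, by 1.7 kcal/mol. For acetonitrile, going from the gas phase to the SMD (solvation model based on density) continuum model of acetonitrile at B3LYP-D3(BJ)/def2-SVP, in electronic energy, raises the barrier, counted from the separated molecules, by 1.5 kcal/mol. Free energies from several methods come next. On the geometries optimised at B3LYP-D3(BJ)/def2-SVP, the saddle point's and those of the minima on both sides, the barrier in free energy (harmonic, 1 atm) above the separated molecules in the gas phase comes to 26.7 kcal/mol at B3LYP-D3(BJ)/def2-SVP, 29.3 kcal/mol at M06-2X/6-31G(d), 27.2 kcal/mol at PBE0-D3(BJ)/def2-TZVP, 31.3 kcal/mol at ωB97X-D/def2-SVP and 31.8 kcal/mol at ωB97M-V/def2-TZVP. The blind forecast of 26.0 kcal/mol for the barrier in free energy (harmonic, 1 atm) above the separated molecules at ωB97M-V/def2-TZVP//B3LYP-D3(BJ)/def2-SVP in the gas phase was 5.8 kcal/mol too low.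

The optimised saddle point, with a single imaginary frequency of 430i cm-1, has C4-C3 at 2.24 Å at the transition state. The forecast of 2.32 Å for C4-C3 was 0.08 Å too long, which counts as a hit. The other new contact shows C6-C9 at 2.28 Å. The forecast of 2.20 Å for C6-C9 was 0.08 Å too short, which counts as a hit. The path ends at C4-C3 at 1.55 Å at the product end of the path and C6-C9 at 1.55 Å. Between the two sides of the step stands a reaction energy of -21.6 kcal/mol at ωB97M-V/def2-TZVP//B3LYP-D3(BJ)/def2-SVP in the gas phase, in free energy (harmonic, 1 atm), between the separate, relaxed molecules of the two sides.

For the next question, by bond order is meant the Wiberg bond order in the IAO basis, by charge the IAO charge, at B3LYP-D3(BJ)/def2-SVP. The saddle point carries a C4-C3 bond order of 0.33 at the transition state and a C6-C9 bond order of 0.28. The path has a single stage, and along the path C4-C3 and C6-C9 change together. On average the two forming bonds stand at 32% of their change in bond order at the transition state. The blind forecast that the transition state would be central does not hold: the saddle point is early.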